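Note to self: two bonds have to be made in `Fc1ccccc1[C:4]#[N+:9][S-:6].COC[C:1]#[CH:7]>>COC[c:1]1[s:6][n:9][c:4](-c2ccccc2F)[cH:7]1`, C4-C7 and S6-C1, and none has to break outright. As drawn, from left to right, this step is a 1,3-dipolar cycloaddition of a nitrile sulfide to an alkyne.

Reading the drawing: the nitrile sulfide carries a positive formal charge on N9 and a negative one on S6, and C4 bears the phenyl ring with its fluorine. The alkyne is terminal, with the hydrogen on C7 and the methoxymethyl group on C1. C4-N9 and C7-C1 are both drawn as triple bonds on the left, and both stand in the ring on the right. The drawn product ring has five atoms: C1, S6, N9, C4 and C7. So the carbon with the aryl group ends up bonded to the alkyne's hydrogen-bearing carbon, and sulfur ends up bonded to the carbon with the side chain.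

The saddle point and the minima on both sides were optimised at B3LYP-D3(BJ)/def2-SVP. Every other level here is a single point on those geometries. Open questions for later me: how high is the saddle point at the geometry's own level, what do the other levels give for it, and what becomes of the reaction energy?

A convention for these notes: unless something else is named, an energy here is an electronic energy at B3LYP-D3(BJ)/def2-SVP in the gas phase, and a barrier is counted from the separated molecules. The geometry's own level puts the saddle point at a 5.5 kcal/mol barrier in electronic energy above the separated molecules at B3LYP-D3(BJ)/def2-SVP in the gas phase. Keeping the basis set, the first single point comes to a 12.6 kcal/mol barrier in electronic energy above the separated molecules at B3LYP/def2-SVP//B3LYP-D3(BJ)/def2-SVP in the gas phase. The next level in the series has a 10.2 kcal/mol barrier in electronic energy above the separated molecules at M06-2X/6-311+G(d,p)//B3LYP-D3(BJ)/def2-SVP in the gas phase. The final single point stands at a 10.9 kcal/mol barrier in electronic energy above the separated molecules at M06-2X/def2-TZVP//B3LYP-D3(BJ)/def2-SVP in the gas phase.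

Now the far end of the step, with the ring closed. The calculation arrives at a reaction energy of -83.3 kcal/mol in electronic energy between the separate, relaxed molecules of the two sides at B3LYP-D3(BJ)/def2-SVP in the gas phase. In the same order of levels, the first single point gives a reaction energy of -75.1 kcal/mol in electronic energy between the separate, relaxed molecules of the two sides at B3LYP/def2-SVP//B3LYP-D3(BJ)/def2-SVP in the gas phase. Then comes a reaction energy of -81.6 kcal/mol in electronic energy between the separate, relaxed molecules of the two sides at M06-2X/6-311+G(d,p)//B3LYP-D3(BJ)/def2-SVP in the gas phase. The series closes with a reaction energy of -82.3 kcal/mol in electronic energy between the separate, relaxed molecules of the two sides at M06-2X/def2-TZVP//B3LYP-D3(BJ)/def2-SVP in the gas phase.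

Back to the saddle point, this time as differences from the geometry's own level. For the dispersion term on its own, at B3LYP-D3(BJ)/def2-SVP, in electronic energy, the D3(BJ) dispersion term lowers the barrier, counted from the separated molecules, by 7.2 kcal/mol. Then the remaining two levels, one at a time. For the first of them, going from B3LYP-D3(BJ)/def2-SVP to M06-2X/6-311+G(d,p)//B3LYP-D3(BJ)/def2-SVP, in electronic energy in the gas phase, raises the barrier, counted from the separated molecules, by 4.7 kcal/mol. And for the second, going from B3LYP-D3(BJ)/def2-SVP to M06-2X/def2-TZVP//B3LYP-D3(BJ)/def2-SVP, in electronic energy in the gas phase, raises the barrier, counted from the separated molecules, by 5.4 kcal/mol.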